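`Cl[C:3]1=[CH:2][CH:1]=[CH:9]C1.O=C/[CH:6]=[CH:7]/Cl`

Let us start with the bonds. Two new bonds have to be made: C3-C7 forms and C9-C6 forms. Inside the diene `Cl[C:3]1=[CH:2][CH:1]=[CH:9]C1`, C3-C2 drops to a single bond and C1-C9 drops to a single bond, while C2-C1 rises to a double bond. In the other molecule, `O=C/[CH:6]=[CH:7]/Cl`, C7-C6 drops to a single bond. We note where the groups sit: C3 bears a chlorine, C7 bears a chlorine too, and C6 bears the aldehyde group. The bond C3-C7 therefore joins the two chlorinated carbons, and the product is the bicycle `O=C[C@@H]1[C@@H]2C=C[C@@](Cl)(C2)[C@H]1Cl`.

At the saddle point the reacting atoms form a ring of six atoms; its shape is endo, with the diene s-cis. The saddle point and the minima on both sides are optimised at B3LYP-D3(BJ)/def2-SVP, and every other level we write on the board is a single point on those geometries.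

Now we need a convention for the energies: barriers are counted from the separated molecules; unless something else is named they are given in electronic energy, in the gas phase, at B3LYP-D3(BJ)/def2-SVP.

What does a change of level do to the height of this one saddle point? Which way does each change go, and by how much? We take the levels one by one, beginning with the one whose name stands next to the geometry's own. In the calculation, going from B3LYP-D3(BJ)/def2-SVP to B3LYP/def2-SVP//B3LYP-D3(BJ)/def2-SVP, in electronic energy in the gas phase, raises the barrier, counted from the separated molecules, by 12.0 kcal/mol. With the other small basis set, going from B3LYP-D3(BJ)/def2-SVP to B3LYP-D3(BJ)/6-31G(d)//B3LYP-D3(BJ)/def2-SVP, in electronic energy in the gas phase, moves the barrier, counted from the separated molecules, by 0.4 kcal/mol, which counts as about the same. Next on our board, going from B3LYP-D3(BJ)/def2-SVP to M06-2X/def2-TZVP//B3LYP-D3(BJ)/def2-SVP, in electronic energy in the gas phase, raises the barrier, counted from the separated molecules, by 6.5 kcal/mol. Then, going from B3LYP-D3(BJ)/def2-SVP to PBE0-D3(BJ)/def2-TZVP//B3LYP-D3(BJ)/def2-SVP, in electronic energy in the gas phase, raises the barrier, counted from the separated molecules, by 2.5 kcal/mol. For the remaining level, going from B3LYP-D3(BJ)/def2-SVP to ωB97M-V/def2-TZVP//B3LYP-D3(BJ)/def2-SVP, in electronic energy in the gas phase, raises the barrier, counted from the separated molecules, by 6.4 kcal/mol.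

With the shifts written down, how high is the barrier itself in each case? We put all the values in one line: on the geometries optimised at B3LYP-D3(BJ)/def2-SVP, the saddle point's and those of the minima on both sides, the barrier in electronic energy above the separated molecules in the gas phase comes to 8.8 kcal/mol at B3LYP-D3(BJ)/def2-SVP, 20.8 kcal/mol at B3LYP/def2-SVP, 9.2 kcal/mol at B3LYP-D3(BJ)/6-31G(d), 15.3 kcal/mol at M06-2X/def2-TZVP, 11.3 kcal/mol at PBE0-D3(BJ)/def2-TZVP and 15.2 kcal/mol at ωB97M-V/def2-TZVP.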